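What sits on the reacting atoms? In `CC(C)/[N:2]=[C:3](\C)[O:5][c:9]1ccccc1`, N2 carries an isopropyl group and a double bond to C3. C3 carries a methyl group and O5, and O5 carries the phenyl ring through its ipso carbon C9. The step is drawn as `CC(C)/[N:2]=[C:3](\C)[O:5][c:9]1ccccc1>>CC(C)[N:2]([C:3](C)=[O:5])[c:9]1ccccc1`.

The step drawn here, read from left to right, is a Chapman rearrangement.

Which bonds change? As drawn, C9-N2 forms and C9-O5 breaks. C3-N2 drops to a single bond, and O5-C3 rises to a double bond.

How hard should this shift be? The forecaster reasoned that the lone pair of N2 would attack C9 as the ring left O5. The forecaster judged that a single carbon between N2 and O5 would force a steep approach to C9. It expected negative charge at the ipso position to find no ring substituent to carry it. The forecaster inferred its figure for the barrier from this tight arrangement.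

Where should the step end? The forecaster reasoned that the product would lie energetically below the reactant. It argued that an amide would be considerably more stable than its imidate isomer. It thought that the nitrogen lone pair would gain full conjugation with the carbonyl. It expected this gain to more than offset what the ring would lose on leaving oxygen.

What does the barrier come to? Unless something else is named, an energy here is an electronic energy at ωB97M-V/def2-TZVP on geometries from B3LYP-D3(BJ)/def2-SVP in the gas phase, and a barrier is counted from the reactant at its lowest located minimum. The calculation arrives at a barrier in electronic energy above the reactant at its lowest located minimum at ωB97M-V/def2-TZVP//B3LYP-D3(BJ)/def2-SVP in the gas phase that comes to 41.2 kcal/mol. The blind forecast of 42.0 kcal/mol for the barrier in electronic energy above the reactant at its lowest located minimum at ωB97M-V/def2-TZVP//B3LYP-D3(BJ)/def2-SVP in the gas phase lies 0.8 kcal/mol over the calculated value and counts as a hit.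

From where else can the count begin? The reactant end of the path offers a starting point of its own, and from there the count gives a barrier in electronic energy above the minimum at the reactant end of the path at ωB97M-V/def2-TZVP//B3LYP-D3(BJ)/def2-SVP in the gas phase that comes to 41.2 kcal/mol.

What do other levels give on the same structures? On the geometries optimised at B3LYP-D3(BJ)/def2-SVP, the saddle point's and those of the minima on both sides, the barrier in electronic energy above the reactant at its lowest located minimum in the gas phase comes to 40.7 kcal/mol at B3LYP-D3(BJ)/def2-SVP, 42.2 kcal/mol at B3LYP/6-31G(d), 40.5 kcal/mol at B3LYP-D3(BJ)/def2-TZVP, 44.0 kcal/mol at M06-2X/def2-TZVP and 41.2 kcal/mol at ωB97M-V/def2-TZVP. Each can be set against the level of the geometries. Going from B3LYP-D3(BJ)/def2-SVP to B3LYP/6-31G(d)//B3LYP-D3(BJ)/def2-SVP, in electronic energy in the gas phase, raises the barrier, counted from the reactant at its lowest located minimum, by 1.5 kcal/mol. Going from B3LYP-D3(BJ)/def2-SVP to B3LYP-D3(BJ)/def2-TZVP//B3LYP-D3(BJ)/def2-SVP, in electronic energy in the gas phase, moves the barrier, counted from the reactant at its lowest located minimum, by 0.2 kcal/mol, which counts as about the same. Going from B3LYP-D3(BJ)/def2-SVP to M06-2X/def2-TZVP//B3LYP-D3(BJ)/def2-SVP, in electronic energy in the gas phase, raises the barrier, counted from the reactant at its lowest located minimum, by 3.3 kcal/mol.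

Where does the step lead? The path ends with a -15.9 kcal/mol reaction energy in electronic energy between the minima at the two ends of the path at ωB97M-V/def2-TZVP//B3LYP-D3(BJ)/def2-SVP in the gas phase. The same minima show a -16.8 kcal/mol reaction energy in electronic energy between the minima at the two ends of the path at B3LYP-D3(BJ)/def2-SVP in the gas phase. The molecules themselves show a -19.3 kcal/mol reaction energy in electronic energy between the separate, relaxed molecules of the two sides at ωB97M-V/def2-TZVP//B3LYP-D3(BJ)/def2-SVP in the gas phase. The blind forecast of -18.0 kcal/mol for the reaction energy in electronic energy between the separate, relaxed molecules of the two sides at ωB97M-V/def2-TZVP//B3LYP-D3(BJ)/def2-SVP in the gas phase lies 1.3 kcal/mol over the calculated value and counts as a hit.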